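Read the groups at the two ends of this chain first: `CC[CH2:3]/[CH:1]=[CH:8]\[CH:2]=[CH:11]/[C:9](OC)=[CH2:10]>>CC\[CH:3]=[CH:1]/[CH:8]=[CH:2]\[CH:11]=[C:9](\OC)[CH3:10]`.

The step drawn here, read from left to right, is a [1,7]-sigmatropic hydrogen shift.

What sits on the reacting atoms? C3 is a methylene carbon: it carries an ethyl group, H3, a second hydrogen and its bond to C1. At the other end of the chain, C10 is a terminal methylene carbon, double-bonded to C9, and C9 carries a methoxy group. What lies between these ends? The reactant is an open chain in which C1-C8, C2-C11 and C9-C10 are drawn as double bonds, joined by the single bonds C8-C2 and C11-C9, and C3-C1 is drawn single as well. Which bonds change? H3-C3 breaks and H3-C10 forms. C3-C1 rises to a double bond, as do C8-C2 and C11-C9. C1-C8 drops to a single bond, as do C2-C11 and C9-C10. And what is new in the product? C10 is a methyl carbon bearing the former H3, and C3 bears the ethyl group and one hydrogen.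

In this class one molecule passes through the saddle point; level, geometries and harmonic frequencies: B3LYP-D3(BJ)/def2-SVP, gas phase; both barriers count from the reactant at its lowest located minimum.

No vibration is ever at rest; what all of them keep at absolute zero is the zero-point energy, and its change enters the barrier.

-3.0 kcal/mol: that is the correction of this step, whose barrier is 21.8 kcal/mol in electronic energy and 18.8 kcal/mol with zero-point energy.

369 steps of the class are counted: their median correction is -2.6 kcal/mol, and four of five run from -3.0 kcal/mol to -2.2 kcal/mol; this step's correction lies at the lower end of that range.

The rule to carry over: electronic barrier less 2.6 kcal/mol gives the barrier with zero-point energy, within 0.4 kcal/mol for at least four in five counted steps.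

Here: 19.2 kcal/mol with the median correction, 18.8 kcal/mol by the calculation: 0.4 kcal/mol apart, inside the margin.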